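The question is how high the barrier of this step stands, what that number becomes in each kind of energy, and where the step leads.

In `C[c:4]1[n:11][n:1][cH:8][n:7][n:9]1.C[CH:6]=[CH2:3]>>C[C@:4]12[N:11]=[N:1][C@H:8]([N:7]=[N:9]1)[C@@H:6](C)[CH2:3]2`, C4 carries a methyl group, C8 carries a hydrogen, C6 carries a methyl group and C3 is a methylene end. C4 and C8 stand in a six-membered ring with four nitrogens. Two bonds form, C4-C3 and C8-C6. C3-C6 drops to a single bond, while N11-N1 and N9-N7 each rise to a double bond. The step drawn here, read from left to right, is a Diels-Alder reaction of an azine with an alkene.

The forecaster reasoned that the nitrogen-rich ring would want an electron-rich partner. It reasoned that propene would be only mildly electron rich. The forecaster expected the methyl group on C4 to donate slightly into the ring and work against that demand. The forecaster judged that the barrier would stay above the one a strongly donating alkene would give. For the energy of the whole step, the forecaster reasoned that the ring would give up only a weak stabilization. It argued that two strong carbon-carbon sigma bonds would be gained. The forecaster expected the bicyclic product to take some of this back. The forecaster concluded that the step would run downhill.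

The level is ωB97M-V/def2-TZVP//B3LYP-D3(BJ)/def2-SVP in the gas phase and the energies are given in electronic energy, unless something else is named; a barrier is counted from the separated molecules. The calculation finds a barrier in electronic energy above the separated molecules at ωB97M-V/def2-TZVP//B3LYP-D3(BJ)/def2-SVP in the gas phase that comes to 13.1 kcal/mol. The blind forecast of 22.0 kcal/mol for the barrier in electronic energy above the separated molecules at ωB97M-V/def2-TZVP//B3LYP-D3(BJ)/def2-SVP in the gas phase came out 8.9 kcal/mol too high.

The next term brings a barrier in electronic energy with zero-point energy above the separated molecules at ωB97M-V/def2-TZVP//B3LYP-D3(BJ)/def2-SVP in the gas phase that comes to 15.3 kcal/mol. The enthalpy of activation is the heat content of the saddle point minus that of the separated molecules, with vibrations and thermal motion included. For this step it appears as a barrier in enthalpy above the separated molecules at ωB97M-V/def2-TZVP//B3LYP-D3(BJ)/def2-SVP in the gas phase that comes to 14.1 kcal/mol.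

Free energy comes next, and the harmonic treatment yields a barrier in free energy (harmonic, 1 atm) above the separated molecules at ωB97M-V/def2-TZVP//B3LYP-D3(BJ)/def2-SVP in the gas phase that comes to 29.0 kcal/mol. Treating the low modes after Grimme turns this into a barrier in free energy (low modes after Grimme, 1 atm) above the separated molecules at ωB97M-V/def2-TZVP//B3LYP-D3(BJ)/def2-SVP in the gas phase that comes to 28.8 kcal/mol. The standard state is the last choice. Changing it yields a barrier in free energy (harmonic, 1 M) above the separated molecules at ωB97M-V/def2-TZVP//B3LYP-D3(BJ)/def2-SVP in the gas phase that comes to 27.1 kcal/mol. With both changes the step stands at a barrier in free energy (low modes after Grimme, 1 M) above the separated molecules at ωB97M-V/def2-TZVP//B3LYP-D3(BJ)/def2-SVP in the gas phase that comes to 26.9 kcal/mol.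

Now the end of the step. The step carries a reaction energy in electronic energy between the separate, relaxed molecules of the two sides at ωB97M-V/def2-TZVP//B3LYP-D3(BJ)/def2-SVP in the gas phase that comes to -26.3 kcal/mol. The blind forecast of -27.0 kcal/mol for the reaction energy in electronic energy between the separate, relaxed molecules of the two sides at ωB97M-V/def2-TZVP//B3LYP-D3(BJ)/def2-SVP in the gas phase came out 0.7 kcal/mol too low, which counts as a hit. The path carries a reaction energy in electronic energy between the minima at the two ends of the path at ωB97M-V/def2-TZVP//B3LYP-D3(BJ)/def2-SVP in the gas phase that comes to -22.0 kcal/mol. The path also carries a reaction energy in electronic energy between the minima at the two ends of the path at B3LYP-D3(BJ)/def2-SVP in the gas phase that comes to -17.1 kcal/mol.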